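`O=[C:1]([N:9]=[N+:4]=[N-:3])[c:5]1ccccc1F`

How far does the barrier shift when a 2-fluorophenyl group replaces a 4-cyanophenyl group on C1?

Start with the drawing. Here is the 2-fluorophenyl member: `O=[C:1]([N:9]=[N+:4]=[N-:3])[c:5]1ccccc1F>>[N:3]#[N:4].O=[C:1]=[N:9][c:5]1ccccc1F`. Its carbonyl carbon C1 holds the oxygen, the azide chain through N9, and the ring through C5. The fluorine stands on the ring atom next to C5. The other member is `N#Cc1cc[c:5]([C:1](=O)[N:9]=[N+:4]=[N-:3])cc1`, where a cyano group stands on the ring atom opposite C5. Neither group sits on an atom that gains or loses a bond. Across the arrow, C5-N9 forms, C5-C1 breaks and N9-N4 breaks. N4 and N3 leave as a dinitrogen molecule, N3-N4 rises to a triple bond, and C1-N9 rises to a double bond.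

The forecaster pictured the ring sliding toward an electron-poor nitrogen with positive character on it. The forecaster reasoned that a para cyano group should pull on C5 directly and make that ring the poorer migrator. It reasoned that the ortho fluorine should offset part of its pull by lone-pair donation and leave its ring less deactivated. It thought the fluorine would also twist the ring out of conjugation with the carbonyl in the reactant, which would favour that member slightly. The forecaster concluded that the 2-fluorophenyl member would have the lower barrier, and it expected a gap limited by a migration that should respond only mildly to ring substituents.

Unless something else is named, an energy here is an electronic energy at ωB97M-V/def2-TZVP on geometries from B3LYP-D3(BJ)/def2-SVP in the gas phase, and a barrier is counted from the reactant at its lowest located minimum. On the order of the two members, the blind forecast that the 2-fluorophenyl member would have the lower barrier holds: the barrier in electronic energy above the reactant at its lowest located minimum at ωB97M-V/def2-TZVP//B3LYP-D3(BJ)/def2-SVP in the gas phase for the 4-cyanophenyl member, 31.9 kcal/mol, is higher than that for the 2-fluorophenyl member, 28.8 kcal/mol. The blind forecast of 1.5 kcal/mol for the gap by which the 2-fluorophenyl member would lie below the other, both barriers taken in electronic energy above the reactant at its lowest located minimum at ωB97M-V/def2-TZVP//B3LYP-D3(BJ)/def2-SVP in the gas phase, came out 1.6 kcal/mol too small, which counts as a hit. The barrier in electronic energy above the reactant at its lowest located minimum at ωB97M-V/def2-TZVP//B3LYP-D3(BJ)/def2-SVP in the gas phase of the 2-fluorophenyl member lies 3.1 kcal/mol below that of the 4-cyanophenyl member. At the level of the geometries themselves, the barrier in electronic energy above the reactant at its lowest located minimum at B3LYP-D3(BJ)/def2-SVP in the gas phase for the 2-fluorophenyl member, 37.8 kcal/mol, is lower than that for the 4-cyanophenyl member, 41.0 kcal/mol.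

Now to each transition state, where the bonds are compared by how far each has come. The bond orders are of Wiberg's kind, in the IAO basis and the charges are IAO charges, at B3LYP-D3(BJ)/def2-SVP. Begin at C5, the ring atom that exchanges C1 for N9. C5-C1 and C5-N9 are about equally far along at the transition state of the 2-fluorophenyl member. Ask next about N9-N4, the bond to the leaving dinitrogen. At the transition state of the 2-fluorophenyl member, N9-N4 is further along than C5-N9, and N9-N4 is further along than C5-C1 at the transition state of the 2-fluorophenyl member. Moving across to the other ring, at the transition state of the 4-cyanophenyl member, N9-N4 is further along than C5-N9, and N9-N4 is further along than C5-C1 at the transition state of the 4-cyanophenyl member. The two members are about the same in the share of its change in bond order that C5-N9 has made, the share of its change in bond order that C5-C1 has made, the share of its change in bond order that N9-N4 has made, the charge on C1, the charge on N9 and the charge on N4, all at the transition state. The transition state is early in both members.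

For where the step ends, the reaction energy in electronic energy between the separate, relaxed molecules of the two sides at ωB97M-V/def2-TZVP//B3LYP-D3(BJ)/def2-SVP in the gas phase for the 4-cyanophenyl member, -54.0 kcal/mol, is higher than that for the 2-fluorophenyl member, -56.7 kcal/mol. Now the charge on C5 itself: the charge on C5 at the transition state of the 2-fluorophenyl member, -0.05 e, is more negative than that at the transition state of the 4-cyanophenyl member, 0.01 e.

Does the charge on C5 at the transition state go along with the barrier in this pair?

In this pair the lower barrier in electronic energy above the reactant at its lowest located minimum at ωB97M-V/def2-TZVP//B3LYP-D3(BJ)/def2-SVP in the gas phase goes with the more negative charge on C5 at the transition state.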